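Notes for later. Start at the reactant end, with every bond still as drawn: `CC(=O)[C:4]#[N+:3][S-:6].CC[C:5]#[C:1]C(=O)OC>>CC[c:5]1[c:4](C(C)=O)[n:3][s:6][c:1]1C(=O)OC`. The step drawn here, read from left to right, is a 1,3-dipolar cycloaddition of a nitrile sulfide to an alkyne.

Take the left molecule: C4 carries the acetyl group and is triple-bonded to N3, N3 carries the positive formal charge, and S6 is the terminal atom, bonded to N3 alone, with the negative formal charge. The right molecule is the alkyne: C5 carries the ethyl group, C1 carries the methyl ester group, and C5 and C1 are joined by the triple bond. The right-hand side of the arrow holds one molecule with a ring of five atoms and no formal charges. Walking round that ring from C5 gives C4, N3, S6, C1 and back to C5. Two bonds form: C4-C5, which joins the carbon with the acetyl group to the carbon with the ethyl group, and S6-C1, which joins the sulfur to the carbon with the ester group. C4-N3 and C5-C1 are triple as drawn on the left and are ring bonds on the right. No bond breaks; the acetyl, ethyl and ester groups stay on the carbons that carried them. So the atoms to watch are C4, C5, S6 and C1.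

Two conventions for these notes. Unless something else is named, an energy here is an electronic energy at B3LYP-D3(BJ)/def2-SVP in the gas phase, and a barrier is counted from the complex of the two partners. The bond orders are of Wiberg's kind, in the IAO basis.

Take the atoms of the two new bonds, C4 with C5 and S6 with C1: at 1% of the stretch of the path in which the bonds change the electronic energy at B3LYP-D3(BJ)/def2-SVP in the gas phase is 14.4 kcal/mol above the complex of the two partners, with C4-C5 at 2.79 Å (bond order 0.05), S6-C1 at 2.87 Å (0.07).

Where does the transition state lie? The transition state lies at 24% of the stretch of the path in which the bonds change. Judged by how far the bond changes have come, the transition state is early. How high does that saddle point stand? In the calculation, the climb comes out as a 16.3 kcal/mol barrier in electronic energy above the complex of the two partners at B3LYP-D3(BJ)/def2-SVP in the gas phase. Next to it stands a 17.3 kcal/mol barrier in electronic energy above the complex of the two partners at ωB97M-V/def2-TZVP//B3LYP-D3(BJ)/def2-SVP in the gas phase.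

Do C4-C5 and S6-C1 change together or one after the other? S6-C1 and C4-C5 are about equally far along at the transition state. And at what point of the stretch is each of these two bonds half changed? C4-C5 is half changed at 52% of the stretch of the path in which the bonds change, and S6-C1 is half changed at 52% of that stretch. How many stages does the path have? The path runs in one stage.

Now look again at C4-C5 and S6-C1: at 98% of the stretch of the path in which the bonds change the electronic energy at B3LYP-D3(BJ)/def2-SVP in the gas phase is 52.7 kcal/mol below the complex of the two partners, with C4-C5 at 1.51 Å (bond order 1.16), S6-C1 at 1.84 Å (1.07). The point at 98% of that stretch is not the path's end: its energy stands 23.3 kcal/mol above the minimum at the product end of the path. The calculation gives a -76.0 kcal/mol reaction energy in electronic energy between the minima at the two ends of the path at B3LYP-D3(BJ)/def2-SVP in the gas phase. This step's reaction energy is better taken from ωB97M-V/def2-TZVP, which on the same geometries gives -85.6 kcal/mol.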